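Look at the groups in `C[C:2]([CH:1]=O)=[CH2:9]>>C[C:2](=[C:1]=O)[CH3:9]`: an aldehyde group and a methyl group sit side by side on one alkene carbon, and the other alkene carbon is a methylene end. A class here gathers steps in which the same bonds change; in this step a carbon-hydrogen bond forms, a carbon-hydrogen bond breaks, a carbon-carbon single bond becomes a double bond and a carbon-carbon double bond becomes a single bond; its fellow members are steps that start from one molecule, from a public data set, recomputed here. In the steps of one class the same bonds change and the same ones share an atom; the members have at most 8 non-hydrogen atoms. What do you have at the reacting atoms? The reactant is an unsaturated aldehyde with four carbons. C1 is the aldehyde carbon: it carries the doubly bound oxygen and one hydrogen, H1, and it is singly bonded to C2. C2 is the alkene carbon that holds the methyl group. C9 is the methylene end, with two hydrogens of its own, and it is doubly bonded to C2. Which carbon bears H1 in the product? C9, the atom two bonds away from C1. C1-H1 breaks and C9-H1 forms in the same step. C2-C1 rises to a double bond, and C2-C9 drops to a single bond. At the saddle point, C1, C2, C9 and H1 form a ring of four atoms. And what is new in the product? It is a ketene: C1 now bears C2 and the oxygen, with a double bond to each, and C9 is a methyl group with three hydrogens, the second methyl group on C2. The two barriers are taken from the minimum at the reactant end of the path; one level serves throughout, B3LYP-D3(BJ)/def2-SVP in the gas phase, for geometries and harmonic frequencies too; in this class one molecule passes through the saddle point. A barrier with zero-point energy is the electronic barrier plus the change in the energy that vibrations retain at absolute zero. This step's barrier is 71.6 kcal/mol in electronic energy and 67.8 kcal/mol with zero-point energy: a correction of -3.8 kcal/mol. Counted over 194 of the class's steps, the correction has a median of -4.1 kcal/mol; the middle four fifths reach from -4.6 kcal/mol to -3.4 kcal/mol; the step told here lies inside that range. With only the electronic barrier of a further step in hand: take off 4.1 kcal/mol, keep 0.7 kcal/mol as margin; at least four of five counted steps lay inside. For this step the median correction gives 67.5 kcal/mol, the computed barrier 67.8 kcal/mol: a gap of 0.3 kcal/mol, inside the margin.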